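Question: for the cycloaddition of `C=CC(=C)Br` with `O=C/C=C/C(F)(F)F`, what does "the barrier" mean, and which numbers can carry that name?

Start from the drawn structures. The diene `Br[C:7]([CH:8]=[CH2:3])=[CH2:9]` runs from C3 through C8 and C7 to C9, and C7 bears the bromine. In the dienophile `O=C/[CH:2]=[CH:6]/C(F)(F)F` the aldehyde group sits on C2 and the trifluoromethyl group on C6. C3-C2 forms and C9-C6 forms, and the product `O=C[C@@H:2]1[CH2:3][CH:8]=[C:7](Br)[CH2:9][C@H:6]1C(F)(F)F` is a six-membered ring. C3-C8 drops to a single bond, C7-C9 drops to a single bond, C2-C6 drops to a single bond, and C8-C7 rises to a double bond. At the transition state the reacting atoms form a ring of six atoms, in the exo shape, with the aldehyde's carbonyl group s-cis to the C2-C6 double bond.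

The forecaster reasoned that the aldehyde and the trifluoromethyl group both pull electron density out of the alkene and should ease the addition. It thought that the bromine would neither help nor hurt much. The forecaster expected the size of the trifluoromethyl group at a forming bond to cost energy, and it expected the exo shape to offer no extra stabilising overlap. Balancing these, it guessed a value for the climb. For the reaction energy the forecaster reasoned that two pi bonds would turn into two sigma bonds, and it thought that the substituents and the vinyl bromide would trim the release somewhat.

An energy now needs its convention: the level is ωB97M-V/def2-TZVP//B3LYP-D3(BJ)/def2-SVP in the gas phase and the energies are given in electronic energy, unless something else is named; a barrier is counted from the separated molecules. At the saddle point the calculation finds a barrier in electronic energy above the separated molecules at ωB97M-V/def2-TZVP//B3LYP-D3(BJ)/def2-SVP in the gas phase that comes to 14.8 kcal/mol. The blind forecast of 19.0 kcal/mol for the barrier in electronic energy above the separated molecules at ωB97M-V/def2-TZVP//B3LYP-D3(BJ)/def2-SVP in the gas phase came out 4.2 kcal/mol too high. On the energy of the whole step, the blind forecast of -37.0 kcal/mol for the reaction energy in electronic energy between the separate, relaxed molecules of the two sides at ωB97M-V/def2-TZVP//B3LYP-D3(BJ)/def2-SVP in the gas phase came out 13.7 kcal/mol too high.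

Now the same saddle point in the other kinds of energy. With the vibrational ground state counted, going from electronic energy to electronic energy with zero-point energy at B3LYP-D3(BJ)/def2-SVP in the gas phase raises the barrier, counted from the separated molecules, by 1.7 kcal/mol. For the thermal terms, going from electronic energy to enthalpy at B3LYP-D3(BJ)/def2-SVP in the gas phase moves the barrier, counted from the separated molecules, by 1.0 kcal/mol, which counts as about the same. The next kind is the free energy, where the computed value is a barrier in free energy (harmonic, 1 atm) above the separated molecules at ωB97M-V/def2-TZVP//B3LYP-D3(BJ)/def2-SVP in the gas phase that comes to 30.4 kcal/mol.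

The treatment of low modes after Grimme gives each vibration an entropy between that of a harmonic oscillator and that of a free rotor, closer to the rotor the softer the vibration is, while zero-point energy and enthalpy stay harmonic. Treated this way, the step has a barrier in free energy (low modes after Grimme, 1 atm) above the separated molecules at ωB97M-V/def2-TZVP//B3LYP-D3(BJ)/def2-SVP in the gas phase that comes to 31.1 kcal/mol. What remains is the standard state. The harmonic treatment then yields a barrier in free energy (harmonic, 1 M) above the separated molecules at ωB97M-V/def2-TZVP//B3LYP-D3(BJ)/def2-SVP in the gas phase that comes to 28.5 kcal/mol, and the Grimme treatment yields a barrier in free energy (low modes after Grimme, 1 M) above the separated molecules at ωB97M-V/def2-TZVP//B3LYP-D3(BJ)/def2-SVP in the gas phase that comes to 29.2 kcal/mol.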